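How high is the barrier of this step, and which number should I quote?

Let us begin with the drawing: `FC(F)[CH2:3][OH:8].N#Cc1cccc([C:4](C(F)(F)F)=[O:1])c1>>FC(F)[CH:3]=[O:8].N#Cc1cccc([C@@H:4](C(F)(F)F)[OH:1])c1`. On the left, C3 bears O8 with its hydrogen H8, a further hydrogen H3, and a neighbouring carbon with two fluorines. C4 is double-bonded to O1 and carries a trifluoromethyl group and an aryl ring with a cyano group.

The step drawn here, read from left to right, is an uncatalysed transfer of two hydrogens from an alcohol to a carbonyl group.

Reading the two sides against each other, H3-C3 breaks and H3-C4 forms, while O8-H8 breaks and H8-O1 forms. C3-O8 gains double-bond character and C4-O1 drops to a single bond.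

What might one conclude from the structures alone? The forecaster reasoned that both hydrogens would move in one event. It reasoned that the two fluorines would make C3 a poor hydride donor, which should raise the barrier. It expected the trifluoromethyl group and the cyano-bearing ring to make C4 strongly electrophilic, and that should offset part of the penalty. It argued that hydrogens partly bonded to two centres at once would be expensive. The forecaster judged that the trifluoromethyl ketone would be a destabilised carbonyl, and it thought the new aldehyde would be destabilised in the same way. It expected the effect on the ketone to dominate, and that would leave the step downhill.

Now we need a convention for the energies. Unless something else is named, an energy here is an electronic energy at ωB97M-V/def2-TZVP on geometries from B3LYP-D3(BJ)/def2-SVP in the gas phase and a barrier is counted from the separated molecules.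

In the calculation the step meets a barrier that comes to 32.1 kcal/mol in electronic energy above the separated molecules at ωB97M-V/def2-TZVP//B3LYP-D3(BJ)/def2-SVP in the gas phase. The blind forecast of 38.0 kcal/mol for the barrier in electronic energy above the separated molecules at ωB97M-V/def2-TZVP//B3LYP-D3(BJ)/def2-SVP in the gas phase came out 5.9 kcal/mol too high.

That is one number for one saddle point, so let us walk through the other kinds of energy. Zero-point energy comes next, with a barrier that comes to 28.5 kcal/mol in electronic energy with zero-point energy above the separated molecules at ωB97M-V/def2-TZVP//B3LYP-D3(BJ)/def2-SVP in the gas phase. Enthalpy then gives a barrier that comes to 28.0 kcal/mol in enthalpy above the separated molecules at ωB97M-V/def2-TZVP//B3LYP-D3(BJ)/def2-SVP in the gas phase. The harmonic free energy brings a barrier that comes to 41.3 kcal/mol in free energy (harmonic, 1 atm) above the separated molecules at ωB97M-V/def2-TZVP//B3LYP-D3(BJ)/def2-SVP in the gas phase. The standard state is the next choice, and it leads to a barrier that comes to 39.4 kcal/mol in free energy (harmonic, 1 M) above the separated molecules at ωB97M-V/def2-TZVP//B3LYP-D3(BJ)/def2-SVP in the gas phase.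

The treatment of low modes after Grimme places each vibration's entropy between that of a harmonic oscillator and that of a free rotor, the softer the vibration the closer to the rotor, while zero-point energy and enthalpy stay harmonic. With that treatment the free energy shows a barrier that comes to 42.6 kcal/mol in free energy (low modes after Grimme, 1 atm) above the separated molecules at ωB97M-V/def2-TZVP//B3LYP-D3(BJ)/def2-SVP in the gas phase. The other standard state shows a barrier that comes to 40.7 kcal/mol in free energy (low modes after Grimme, 1 M) above the separated molecules at ωB97M-V/def2-TZVP//B3LYP-D3(BJ)/def2-SVP in the gas phase.

Last comes where the step leads. The path closes with a reaction energy that comes to 7.9 kcal/mol in electronic energy between the minima at the two ends of the path at B3LYP-D3(BJ)/def2-SVP in the gas phase. The same path also carries a reaction energy that comes to 6.3 kcal/mol in electronic energy between the minima at the two ends of the path at ωB97M-V/def2-TZVP//B3LYP-D3(BJ)/def2-SVP in the gas phase. The two sides then show a reaction energy that comes to 3.4 kcal/mol in electronic energy between the separate, relaxed molecules of the two sides at ωB97M-V/def2-TZVP//B3LYP-D3(BJ)/def2-SVP in the gas phase. The blind forecast of -3.0 kcal/mol for the reaction energy in electronic energy between the separate, relaxed molecules of the two sides at ωB97M-V/def2-TZVP//B3LYP-D3(BJ)/def2-SVP in the gas phase came out 6.4 kcal/mol too low.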